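Let us put `O[C:8]1(O)[C:5](=[O:9])[CH2:6]1` on the board and read it as drawn. It is a ring of three carbons. C5 is the carbonyl carbon and carries O9 by a double bond. C8 carries two hydroxyl groups. C6 is a plain methylene. On the right of the arrow we have `[O+:9]#[C-:5]` and `O[C:8](O)=[CH2:6]`, so C5 leaves the ring with its oxygen. C8-C5 breaks and C6-C5 breaks. C8-C6 rises to a double bond, and the carbon-oxygen bond at C5 is drawn triple in the product.

What would one expect from that picture alone? A forecaster who saw only the structures reasoned that stretching C8-C5 should put partial positive character on C8. It thought that the lone pairs of the two hydroxyl oxygens would take care of that. The forecaster argued that the methylene C6 would have no such help if its bond to C5 were stretched. So it expected C8-C5 to change before C6-C5, and it expected a single transition state on a path with two stages. The forecaster reasoned that the hydroxyl groups should make the opening stretch cheaper, and it guessed a barrier on that footing. It expected the transition state to be central, since it thought that one bond would be advanced there and that the other would hardly have started.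

Now we walk the path itself, from the ring to the two fragments. We need two conventions on the board. On energies, the level is B3LYP-D3(BJ)/def2-SVP in the gas phase and the energies are given in electronic energy, unless something else is named; a barrier is counted from the minimum at the reactant end of the path. On bonds, by bond order is meant the Wiberg bond order in the IAO basis.

We start at the reactant end and look at the two ring bonds that hold C5. 2% into the stretch of the path in which the bonds change, the electronic energy at B3LYP-D3(BJ)/def2-SVP in the gas phase stands at 11.3 kcal/mol above the minimum at the reactant end of the path; C8-C5 is 1.47 Å long (bond order 0.94), C6-C5 is 1.72 Å long (0.81).

Next we want the top of the profile. Where does it lie on the path? The transition state lies at 29% of the stretch of the path in which the bonds change. For the height of that top the calculation gives a barrier of 27.6 kcal/mol in electronic energy above the minimum at the reactant end of the path at B3LYP-D3(BJ)/def2-SVP in the gas phase. A single point on the same geometry yields a barrier of 29.2 kcal/mol in electronic energy above the minimum at the reactant end of the path at ωB97M-V/def2-TZVP//B3LYP-D3(BJ)/def2-SVP in the gas phase. On the height, the blind forecast of 28.0 kcal/mol for the barrier in electronic energy above the minimum at the reactant end of the path at B3LYP-D3(BJ)/def2-SVP in the gas phase was 0.4 kcal/mol too high, which counts as a hit.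

How do the two ring bonds stand against each other at the top? Here at the transition state, C8-C5 is less advanced than C6-C5. Regarding the position of the saddle point, the blind forecast that the transition state would be central does not hold: judged by how far the bond changes have come, the transition state is early.

We can also ask where on the path each bond reaches its midpoint. C6-C5 is half changed at 42% of the stretch of the path in which the bonds change, and C8-C5 is half changed at 57% of that stretch. The sequence of the two bonds is the next thing to write down: the blind forecast that C8-C5 would change before C6-C5 along the path is one that the numbers lean against: they put C6-C5 ahead, though not by enough on every measure for a firm call.

Then the form of the path as a whole. The forecast that the path would run in two stages does not hold: along the path the bonds change in one stage.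

Finally we go to the product end and look at the same two distances, now between carbon monoxide and the new alkene. 98% into the stretch of the path in which the bonds change, the electronic energy at B3LYP-D3(BJ)/def2-SVP in the gas phase stands at 13.3 kcal/mol below the minimum at the reactant end of the path; C8-C5 is 2.39 Å long (bond order 0.05), C6-C5 is 2.83 Å long (0.05).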